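Two reactions to keep straight, the methoxy member `CO[C@H:2]1[CH:1]=[CH:5][CH2:6][S:7]1(=O)=O>>CO/[CH:2]=[CH:1]/[CH:5]=[CH2:6].O=[S:7]=O` and the tert-butyl member `CC(C)(C)[C@@H:2]1[CH:1]=[CH:5][CH2:6][S:7]1(=O)=O>>CC(C)(C)/[CH:2]=[CH:1]/[CH:5]=[CH2:6].O=[S:7]=O`.

The pair shown is made of two reactions of a single class: from left to right as drawn, a cheletropic loss of sulfur dioxide from a 3-sulfolene to a diene each time.

What stays the same in both: the left-hand side is one molecule, a five-membered ring of C2, C1, C5, C6 and S7, with a C1-C5 double bond and two oxygens on S7. The right-hand side is two molecules, an open-chain diene and sulfur dioxide. The bond changes are also shared, so I'll write them once. C2-S7 and C6-S7 break, and that's the ring gone. S7 and its two oxygens make up the sulfur dioxide. C2-C1 rises to a double bond, C5-C6 rises to a double bond, and C1-C5 drops to a single bond. The diene chain runs C2, C1, C5, C6, with C6 as its methylene end.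

One thing differs: the group on C2. In the methoxy member it's a methoxy group, joined to C2 through oxygen. In the tert-butyl member it's a tert-butyl group, joined through its central carbon. C2 is one of the atoms whose bonds change, and the group stands directly on it on each side. On the left-hand side, C2 is a stereocentre bonded to S7. On the right-hand side, it's the other end of the diene from C6, with the C2-C1 double bond drawn trans.

In the solvent model no structure is relaxed again: reactants and products stand as optimised in the gas phase; the four reaction energies are electronic energies, computed at B3LYP-D3(BJ)/def2-SVP; a reaction energy is, for both members, the difference between the separate, relaxed molecules of the two sides, left-hand side subtracted from right-hand side; lower means further towards the negative; at 1.0 kcal/mol or less apart, two reaction energies are too close to call.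

The methoxy member's reaction energy in the gas phase amounts to 0.7 kcal/mol, the tert-butyl member's to 8.7 kcal/mol; the two differ by 8.0 kcal/mol, with the methoxy member the lower.

In a conductor-like polarizable continuum model of acetonitrile, 3.2 kcal/mol is computed as the reaction energy of the methoxy member, 11.6 kcal/mol as that of the tert-butyl member; the methoxy member's reaction energy is the lower of the two, by 8.4 kcal/mol.

Run the tert-butyl member's reaction forwards and the methoxy member's backwards, on paper: the energy of that exchange is the tert-butyl member's reaction energy less the methoxy member's.

The step from the gas phase to the conductor-like model of acetonitrile changes the reaction energy of the methoxy member by +2.5 kcal/mol and that of the tert-butyl member by +2.9 kcal/mol; with its sign, the difference is +8.0 kcal/mol before and +8.4 kcal/mol after the change, 0.4 kcal/mol apart.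

For this class the count runs over 365 pairs, which draw on 285 reactions: 0.5 kcal/mol is the median size of a difference's change, 3.2 kcal/mol that of a reaction energy's shift; in eight pairs out of ten the change is 0.9 kcal/mol or less; 269 pairs can be ranked in the gas phase, and in the conductor-like model of acetonitrile the ranking is unchanged in 258, reversed in none and lost, as too close, in 11; this pair was itself counted.

On a further pair from this class, estimate the difference in the conductor-like model of acetonitrile by the one in the gas phase; eight times out of ten the two lie within 0.9 kcal/mol; the ranking is kept in 258 of 269 ranked pairs; the 0.5 kcal/mol of a difference compares with 3.2 kcal/mol for a reaction energy on its own: at least double; the 0.9 kcal/mol reflects how the differences scatter, not how accurate the continuum model is.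

Held against that rule, this pair's difference changes by 0.4 kcal/mol, within the rule's 0.9 kcal/mol; the methoxy member stays the lower member, in the gas phase and in the conductor-like model of acetonitrile.

How often such an estimate holds was counted on some computed cases of the class; for further cases it may hold less often.

On the same geometries the more reliable ωB97M-V/def2-TZVP gives gas-phase reaction energies of +10.5 kcal/mol for the methoxy member and +16.0 kcal/mol for the tert-butyl member.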